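In the step `Clc1ccc([N:2]=[N+:3]=[N-:4])cc1.CO[C:1](C)=[CH2:8]>>CO[C@:1]1(C)[N:2](c2ccc(Cl)cc2)[N:3]=[N:4][CH2:8]1`, the aryl ring with its chlorine is attached to N2 at one end of the azide, N3 stands in the middle with a formal positive charge, and N4 stands at the other end with a formal negative charge. On the alkene, C1 carries a methoxy group and a methyl group, while C8 is a methylene end with two hydrogens.

Which atoms meet? The product has N2 bonded to C1 and N4 bonded to C8. The nitrogen with the aryl ring therefore ends up on the carbon with the methoxy and methyl groups, and the bare nitrogen ends up on the methylene carbon. N2-C1 forms and N4-C8 forms. C1-C8 drops to a single bond, and N2-N3 drops to a single bond. The product holds a ring of five atoms: C1, N2, N3, N4 and C8, with a formal charge on none of them.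

The step drawn here, read from left to right, is a 1,3-dipolar cycloaddition of an azide to an alkene.

The saddle point and the minima on both sides were optimised at B3LYP-D3(BJ)/def2-SVP, and at the saddle point the reacting atoms form a ring of five atoms. Every other level here is a single point on those geometries.

How high is the barrier, and what is the energy of the reaction? The setting, unless another is named: electronic energy, B3LYP-D3(BJ)/def2-SVP, the gas phase, with a barrier measured from the separated molecules. The step has a 12.0 kcal/mol barrier at B3LYP-D3(BJ)/def2-SVP in the gas phase, in electronic energy, above the separated molecules. The closed ring comes with a reaction energy of -27.1 kcal/mol at B3LYP-D3(BJ)/def2-SVP in the gas phase, in electronic energy, between the separate, relaxed molecules of the two sides.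

Now the dispersion term comes off and the basis set changes: what does B3LYP/6-31G(d) give? This single point has a 17.9 kcal/mol barrier at B3LYP/6-31G(d)//B3LYP-D3(BJ)/def2-SVP in the gas phase, in electronic energy, above the separated molecules. For the two sides it has a reaction energy of -20.4 kcal/mol at B3LYP/6-31G(d)//B3LYP-D3(BJ)/def2-SVP in the gas phase, in electronic energy, between the separate, relaxed molecules of the two sides. With B3LYP-D3(BJ)/def2-SVP as the reference, B3LYP/6-31G(d)//B3LYP-D3(BJ)/def2-SVP gives a barrier, counted from the separated molecules, that is 5.9 kcal/mol higher, in electronic energy in the gas phase.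

With that basis set kept and the dispersion term back in place, what does B3LYP-D3(BJ)/6-31G(d) give? The saddle point stands at a 9.9 kcal/mol barrier at B3LYP-D3(BJ)/6-31G(d)//B3LYP-D3(BJ)/def2-SVP in the gas phase, in electronic energy, above the separated molecules. The ring comes with a reaction energy of -29.7 kcal/mol at B3LYP-D3(BJ)/6-31G(d)//B3LYP-D3(BJ)/def2-SVP in the gas phase, in electronic energy, between the separate, relaxed molecules of the two sides. With B3LYP-D3(BJ)/def2-SVP as the reference, B3LYP-D3(BJ)/6-31G(d)//B3LYP-D3(BJ)/def2-SVP gives a barrier, counted from the separated molecules, that is 2.1 kcal/mol lower, in electronic energy in the gas phase.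

The next name on the way is another functional with another basis set: what of PBE0-D3(BJ)/def2-TZVP? Here the step has a 16.0 kcal/mol barrier at PBE0-D3(BJ)/def2-TZVP//B3LYP-D3(BJ)/def2-SVP in the gas phase, in electronic energy, above the separated molecules. The two sides stand apart by a reaction energy of -28.7 kcal/mol at PBE0-D3(BJ)/def2-TZVP//B3LYP-D3(BJ)/def2-SVP in the gas phase, in electronic energy, between the separate, relaxed molecules of the two sides. With B3LYP-D3(BJ)/def2-SVP as the reference, PBE0-D3(BJ)/def2-TZVP//B3LYP-D3(BJ)/def2-SVP gives a barrier, counted from the separated molecules, that is 4.0 kcal/mol higher, in electronic energy in the gas phase.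

One level remains, and it returns to the basis set of the geometry: what of ωB97X-D/def2-SVP? The saddle point stands at a 16.3 kcal/mol barrier at ωB97X-D/def2-SVP//B3LYP-D3(BJ)/def2-SVP in the gas phase, in electronic energy, above the separated molecules. The ring comes with a reaction energy of -34.3 kcal/mol at ωB97X-D/def2-SVP//B3LYP-D3(BJ)/def2-SVP in the gas phase, in electronic energy, between the separate, relaxed molecules of the two sides. With B3LYP-D3(BJ)/def2-SVP as the reference, ωB97X-D/def2-SVP//B3LYP-D3(BJ)/def2-SVP gives a barrier, counted from the separated molecules, that is 4.3 kcal/mol higher, in electronic energy in the gas phase.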